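`C[CH2:3][CH2:1][C@@:8](N)(O)[CH:2]=O`

Which bonds have to be made and broken among C1, C2, C3 and C8 in this step, `C[CH2:3][CH2:1][C@@:8](N)(O)[CH:2]=O>>N[C:8](O)=[CH2:1].C[CH2:3][CH:2]=O`? By its class are meant the steps of two public data sets, computed anew, that share its pattern of bonds formed, broken and changed in order between the same elements.

Look at the reactant, `C[CH2:3][CH2:1][C@@:8](N)(O)[CH:2]=O`, and read along it with me. What do you see? An open chain of five carbons: a methyl group on C3, C3 joined to C1, C1 joined to C8, and C8 joined to C2. What sits on C8? Four different things: an amino group, a hydroxyl group, the chain through C1, and C2, which makes C8 a stereocentre as drawn. C2 is the carbon of an aldehyde group, with its oxygen and one hydrogen. C1 and C3 are methylene carbons, each with two hydrogens.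

Now count the changes you have to account for. C3-C2 forms. C8-C2 breaks, and C1-C3 breaks. C8-C1 rises to a double bond. That makes two bonds broken and one new bond between carbons, and one molecule gives two. What shape do the reacting atoms take at the saddle point? There they form a ring of four atoms.

What do you get out of it? One product is `[CH2:1]=[C:8](N)O`: C8 keeps its amino and hydroxyl groups, is no longer a stereocentre, and carries a double bond to C1, now a methylene end. The other is the aldehyde `C[CH2:3][CH:2]=O`, where C2 keeps its oxygen and hydrogen and now bears C3, with the methyl group on C3.

Counted from the minimum at the reactant end of the path: electronic energies, gas phase, geometries from B3LYP-D3(BJ)/def2-SVP throughout. 88.0 kcal/mol at B3LYP/def2-SVP, 88.0 kcal/mol at B3LYP-D3(BJ)/def2-SVP: this step's barrier moves by 0.0 kcal/mol between the two. Among the 413 steps of its class computed alike the median move is -0.5 kcal/mol; between -1.3 kcal/mol and +0.1 kcal/mol lie eight of ten: this step lies inside that span. The class's median move, -0.5 kcal/mol, is small: what counts on a next step of this class computed alike is the allowance: the barrier at B3LYP/def2-SVP with the median added came within 0.8 kcal/mol of the barrier at B3LYP-D3(BJ)/def2-SVP in eight of ten or more of these steps. For this step too the sum came within the allowance: 87.5 kcal/mol, 0.5 kcal/mol from its barrier at B3LYP-D3(BJ)/def2-SVP; with nothing added the two barriers lie 0.0 kcal/mol apart; this step is itself among the 413 steps counted.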